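What catches a forecaster's eye first in `C/[N:2]=[C:7](CC#N)/[CH:3]=[CH:5]\[O:1][SiH:8](C)C>>C[N:2](/[C:7](CC#N)=[CH:3]\[CH:5]=[O:1])[SiH:8](C)C`? The forecaster reasoned that the cis chain would bring N2 close enough to reach Si8, and that no large conformational cost would precede bond formation.

The drawing alone tells what has to change. On the left, Si8 is bonded to O1, while N2 carries a methyl group and a double bond to C7, which also bears the cyanomethyl group. On the right, Si8 is bonded to N2. The N2-Si8 bond forms and the O1-Si8 bond breaks. Along the chain, C7-C3 and C5-O1 rise to double bonds, and N2-C7 and C3-C5 drop to single bonds. The step drawn here, read from left to right, is a 1,5-shift of a silyl group from oxygen to nitrogen.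

What, then, has to be known? First, how silicon passes between the two heteroatoms. The forecaster pictured silicon as five-coordinate at the saddle point, with both O1-Si8 and N2-Si8 stretched but substantially intact. The forecaster judged the oxygen-silicon bond to be the stronger of the two. It reasoned that an aldehyde and an enamine would lie somewhat uphill of a silyl enol ether and an imine, and that this would push the transition state toward the product side. The new N2-Si8 bond was expected to be already rather short, and O1-Si8 was expected to be more clearly stretched. The forecaster thought the cyanomethyl group would lower the donor ability of N2 and add a little to the barrier. The forecaster concluded that the transition state would be late.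

The energies come next. Barriers are counted from the reactant at its lowest located minimum; unless something else is named they are given in electronic energy, in the gas phase, at PBE0-D3(BJ)/def2-TZVP//B3LYP-D3(BJ)/def2-SVP. Where do the two ends of the step lie? The step carries a reaction energy in electronic energy between the separate, relaxed molecules of the two sides at PBE0-D3(BJ)/def2-TZVP//B3LYP-D3(BJ)/def2-SVP in the gas phase that comes to 2.9 kcal/mol. And how high is the climb between them? With the saddle point and the minima on both sides kept as optimised at B3LYP-D3(BJ)/def2-SVP, the barrier in electronic energy above the reactant at its lowest located minimum in the gas phase comes to 5.9 kcal/mol at B3LYP-D3(BJ)/def2-SVP, 6.8 kcal/mol at M06-2X/6-31G(d), 8.0 kcal/mol at ωB97X-D/6-311+G(d,p), 8.2 kcal/mol at ωB97X-D/def2-TZVP and 5.4 kcal/mol at PBE0-D3(BJ)/def2-TZVP. The blind forecast of 27.0 kcal/mol for the barrier in electronic energy above the reactant at its lowest located minimum at PBE0-D3(BJ)/def2-TZVP//B3LYP-D3(BJ)/def2-SVP in the gas phase was 21.6 kcal/mol too high.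

Is the saddle point a true one, and what moves in it? The structure has a single imaginary frequency of 95i cm-1. N2-Si8 makes up 66% of the stretching of the two forming and breaking bonds in the imaginary mode, and O1-Si8 makes up 34% of the stretching of the two forming and breaking bonds in the imaginary mode.

Where does silicon stand at that point? Toward nitrogen, the path offers N2-Si8 measuring 1.85 Å at the product end of the path and N2-Si8 measuring 2.06 Å at the transition state. The forecast of 2.03 Å for N2-Si8 was 0.03 Å too short, which counts as a hit. And toward oxygen? The optimised structures have O1-Si8 measuring 1.72 Å at the reactant end of the path and O1-Si8 measuring 1.86 Å at the transition state. The forecast of 2.08 Å for O1-Si8 was 0.22 Å too long.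

Lengths alone leave a question open, and one more convention comes before it: the bond orders are of Wiberg's kind, in the IAO basis and the charges are IAO charges, at B3LYP-D3(BJ)/def2-SVP. Where does the charge sit along the way? Oxygen carries a charge of -0.52 e on O1 at the reactant end of the path and a charge of -0.48 e on O1 at the transition state. Silicon carries a charge of 1.14 e on Si8 at the reactant end of the path and a charge of 1.09 e on Si8 at the transition state. Nitrogen carries a charge of -0.28 e on N2 at the reactant end of the path and a charge of -0.28 e on N2 at the transition state.

How far has each bond travelled? Around silicon stand an N2-Si8 bond order of 0.48 and an O1-Si8 bond order of 0.50. Within the chain, the carbon-carbon and carbon-oxygen links that gain order show a C7-C3 bond order of 1.25 and a C5-O1 bond order of 1.35. The two that lose order show an N2-C7 bond order of 1.58 and a C3-C5 bond order of 1.48. N2-Si8 has made 61% of its change in bond order, and O1-Si8 has made 37% of its change in bond order. At the transition state, N2-Si8 is further along than O1-Si8. The step has a synchronicity of 0.75 at the transition state. The two forming and breaking bonds have made 49% of their change in bond order on average at the transition state. The blind forecast that the transition state would be late does not hold: this is a central transition state.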